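`CC(=O)OC[C:8](=[CH2:4])[CH-:7][N+:1](C)=[CH2:9]`

C8 bears the side chain with the ester group, and C4 is the methylene end of its double bond. Next to C8 stands C7, the carbon with the formal negative charge. C7 is bonded to N1, which has the formal positive charge, a methyl group and a double bond to the second methylene end, C9. Drawn in full, the step is `CC(=O)OC[C:8](=[CH2:4])[CH-:7][N+:1](C)=[CH2:9]>>CC(=O)OC[C:8]1=[CH:7][N:1](C)[CH2:9][CH2:4]1`. As drawn, from left to right, this step is a 1,5-electrocyclisation of a C-vinyl azomethine ylide. C9-C4 is the new bond, C7-C8 rises to a double bond, and both N1-C9 and C8-C4 drop to a single bond. The product is a five-membered ring holding one nitrogen, and the ester group is drawn alike on both sides of the arrow.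

One saddle point can carry several barriers, all of them correct, and this case repays going through them in turn. How high is the barrier of this step? What becomes of the number as the kind of energy changes? From which point is it counted, and where does the step lead?

What follows is electronic energy at ωB97M-V/def2-TZVP on geometries from B3LYP-D3(BJ)/def2-SVP in the gas phase wherever nothing else is named, with each barrier counted from the reactant at its lowest located minimum. For the formation of C9-C4, the calculation finds a 9.4 kcal/mol barrier in electronic energy above the reactant at its lowest located minimum at ωB97M-V/def2-TZVP//B3LYP-D3(BJ)/def2-SVP in the gas phase. Zero-point energy is the next kind, and here the step has an 8.9 kcal/mol barrier in electronic energy with zero-point energy above the reactant at its lowest located minimum at ωB97M-V/def2-TZVP//B3LYP-D3(BJ)/def2-SVP in the gas phase. Enthalpy comes after it, with an 8.5 kcal/mol barrier in enthalpy above the reactant at its lowest located minimum at ωB97M-V/def2-TZVP//B3LYP-D3(BJ)/def2-SVP in the gas phase. For free energy, the harmonic treatment gives a 9.1 kcal/mol barrier in free energy (harmonic, 1 atm) above the reactant at its lowest located minimum at ωB97M-V/def2-TZVP//B3LYP-D3(BJ)/def2-SVP in the gas phase. The other standard state gives a 9.1 kcal/mol barrier in free energy (harmonic, 1 M) above the reactant at its lowest located minimum at ωB97M-V/def2-TZVP//B3LYP-D3(BJ)/def2-SVP in the gas phase.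

The treatment of low modes after Grimme places the entropy of each vibration between that of a harmonic oscillator and that of a free rotor, the softer the vibration the closer to the rotor, while zero-point energy and enthalpy stay harmonic. With that treatment, the step has a 9.3 kcal/mol barrier in free energy (low modes after Grimme, 1 atm) above the reactant at its lowest located minimum at ωB97M-V/def2-TZVP//B3LYP-D3(BJ)/def2-SVP in the gas phase. Its counterpart for the other standard state is a 9.3 kcal/mol barrier in free energy (low modes after Grimme, 1 M) above the reactant at its lowest located minimum at ωB97M-V/def2-TZVP//B3LYP-D3(BJ)/def2-SVP in the gas phase.

From where is the count made? Every barrier up to this point starts from the reactant at its lowest located minimum. The minimum at the reactant end of the path is a starting point of its own, and from it the step has a 9.4 kcal/mol barrier in electronic energy above the minimum at the reactant end of the path at ωB97M-V/def2-TZVP//B3LYP-D3(BJ)/def2-SVP in the gas phase.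

Where does the step lead? The ring product lies at the far end of the path. The step has a reaction energy of -39.1 kcal/mol in electronic energy between the minima at the two ends of the path at B3LYP-D3(BJ)/def2-SVP in the gas phase. It also has a reaction energy of -44.9 kcal/mol in electronic energy between the minima at the two ends of the path at ωB97M-V/def2-TZVP//B3LYP-D3(BJ)/def2-SVP in the gas phase.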